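`COC[C@:9]1(C)[CH:6]=[CH:2][CH2:5][S:3]1(=O)=O>>COC/[C:9](C)=[CH:6]/[CH:2]=[CH2:5].O=[S:3]=O`

`CC(C)C[C@@:9]1(C)[CH:6]=[CH:2][CH2:5][S:3]1(=O)=O>>CC(C)C/[C:9](C)=[CH:6]/[CH:2]=[CH2:5].O=[S:3]=O`

Read from left to right, both reactions drawn here are of one class: each is a cheletropic loss of sulfur dioxide from a 3-sulfolene to a diene.

The ring is the same in the methoxymethyl member and the isobutyl member: five atoms, S3, C9, C6, C2 and C5. S3 carries two doubly bonded oxygens and is singly bonded to both C5 and C9. C6 and C2 share the one carbon-carbon double bond of the ring. C5 is a methylene carbon, and C9 is a quaternary carbon that bears a methyl group in both members. Two bonds break, C9-S3 and C5-S3, and S3 leaves the ring with its two oxygens. Within the remaining carbon chain, C9-C6 rises to a double bond, C2-C5 rises to a double bond, and C6-C2 drops to a single bond. The products are sulfur dioxide, the same in both members, and an open-chain diene that ends in a methylene group at C5. The one change is the other substituent on C9: a methoxymethyl group in the methoxymethyl member, an isobutyl group in the isobutyl member. Each is joined to C9 through a methylene carbon. That group sits directly on C9, an atom whose bond to S3 breaks, and it stays on C9 in the diene.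

Electronic energy and the gas phase apply to every barrier here; no structure is optimised anew for either level: the geometries are those of B3LYP-D3(BJ)/def2-SVP; for either member a barrier is the height above the reactant at its lowest located minimum; a gap is called only where it is larger than 1.0 kcal/mol. For the methoxymethyl member the barrier at M06-2X/def2-TZVP is 35.3 kcal/mol, for the isobutyl member it is 34.0 kcal/mol: the two lie 1.3 kcal/mol apart, and the isobutyl member has the lower barrier. At ωB97M-V/def2-TZVP the calculation gives 37.5 kcal/mol for the methoxymethyl member and 36.0 kcal/mol for the isobutyl member, a gap of 1.5 kcal/mol with the isobutyl member as the lower. With the change of level the methoxymethyl member's barrier moves by +2.2 kcal/mol and the isobutyl member's by +2.0 kcal/mol; taken as the isobutyl member's barrier less the methoxymethyl member's, the gap is -1.3 kcal/mol at M06-2X/def2-TZVP and -1.5 kcal/mol at ωB97M-V/def2-TZVP, a move of 0.2 kcal/mol. Over 397 counted pairs, made of 293 reactions of this class, a single barrier moves by a median of 2.1 kcal/mol, the gap of a pair by a median of 0.2 kcal/mol, signs left aside; eight of ten gaps stay within 0.4 kcal/mol; counted over the 240 pairs whose gap is called at M06-2X/def2-TZVP: the same order at ωB97M-V/def2-TZVP in 227, the other order in none, too close to call in 13; the count takes in this pair too. For a further pair of this class, the estimate of the gap at ωB97M-V/def2-TZVP is the gap at M06-2X/def2-TZVP, to within 0.4 kcal/mol in eight cases of ten; against a gap's 0.2 kcal/mol, a barrier's own median move is 2.1 kcal/mol: twice as much or more; the 0.4 kcal/mol comes from the spread of the gaps' moves and says nothing of the error of either level. With 0.2 kcal/mol, the move of this pair's gap lies within the allowance of 0.4 kcal/mol; the order of the two holds, with the isobutyl member the lower at M06-2X/def2-TZVP as at ωB97M-V/def2-TZVP.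

How often such an estimate holds was counted on some computed cases of the class; for further cases it may hold less often.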